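`C[C:9](C)=[C:7]=O.C[C:2]#[C:6]Br`

Which of the bonds C9-C2, C7-C6, C9-C7 and C6-C2 have to be made, and which have to give up bond order, in `C[C:9](C)=[C:7]=O.C[C:2]#[C:6]Br>>C[C:9]1(C)[C:7](=O)[C:6](Br)=[C:2]1C`?

As drawn, from left to right, this step is a [2+2] cycloaddition of a ketene with an alkyne to a cyclobutenone.

What is each molecule? The ketene `C[C:9](C)=[C:7]=O` has C9 carrying two methyl groups; a double bond joins C9 to C7, and C7 is double-bonded to the oxygen. The alkyne `C[C:2]#[C:6]Br` has a triple bond between C2, which carries a methyl group, and C6, which carries a bromine atom. The cyclobutenone `CC1=C(Br)C(=O)C1(C)C` is the single product, and every atom of both reactants stands in it.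

Which bonds are new? Two bonds form between the molecules: C9-C2 forms, and C7-C6 forms. The product holds a four-membered ring of carbon atoms.

Which bonds are gone? C9-C7 drops to a single bond. C6-C2 drops to a double bond.

Only the level of the energy changes: the geometries are those of B3LYP-D3(BJ)/def2-SVP; by reaction energy is meant the difference between the separate, relaxed molecules of the two sides; all energies are electronic energies in the gas phase. The reaction energy of this step is -47.4 kcal/mol at M06-2X/def2-TZVP, -52.1 kcal/mol at ωB97M-V/def2-TZVP; the shift is -4.7 kcal/mol. In this class, with 76 steps counted, the median shift is -3.7 kcal/mol and eight of ten fall between -4.7 kcal/mol and -2.7 kcal/mol; among those counted, this step lies at the lower end of that span. For a further step in this class, the estimate of the reaction energy at ωB97M-V/def2-TZVP is the value at M06-2X/def2-TZVP less 3.7 kcal/mol, usually to within 1.0 kcal/mol, that span's farthest reach from its median; the margin is on the shift between the two levels alone, not on how accurate either level is. On this step: -47.4 kcal/mol less 3.7 kcal/mol gives -51.1 kcal/mol; the value computed at ωB97M-V/def2-TZVP is -52.1 kcal/mol; the difference, 1.0 kcal/mol, is inside the margin.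

How often such an estimate holds was counted on some computed cases of the class; for further cases it may hold less often.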